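In `Fc1ccc([C@@H:2]([C:1]#[CH:6])[O:8][CH:9]=[CH2:3])cc1>>Fc1ccc([CH:2]=[C:1]=[CH:6][CH2:3][CH:9]=[O:8])cc1` one bond has to be made, C3-C6, and one has to be broken, O8-C2. The step drawn here, read from left to right, is a propargyl Claisen-type [3,3]-sigmatropic rearrangement to an allene.

The reactant `[CH:6]#[C:1][C@@H:2]([O:8][CH:9]=[CH2:3])c1ccc(F)cc1` is an ether with two different carbon groups on O8. On one side stands a vinyl group: C9 bears one hydrogen and is joined by a double bond to C3, the methylene end with its two hydrogens. On the other side stands C2, a stereocentre as drawn, which carries one hydrogen, a para-fluorophenyl group and an ethynyl group. In that ethynyl group C1 is bonded to C2 and joined by a triple bond to C6, the terminal carbon with its one hydrogen. The six reacting atoms are linked in an open chain running C3, C9, O8, C2, C1, C6, and the two ends of that chain, C3 and C6, are the pair that must bond. The para-fluorophenyl group changes none of its bonds as drawn. At the saddle point the reacting atoms form a ring of six atoms. Four bonds change their order in the same step: C9-O8 rises to a double bond, C2-C1 rises to a double bond, C3-C9 drops to a single bond, and the triple bond C1-C6 becomes a double bond. The product `[O:8]=[CH:9][CH2:3][CH:6]=[C:1]=[CH:2]c1ccc(F)cc1` is an open-chain aldehyde: C9 now bears the carbonyl oxygen O8, C3 is a methylene link to C6, and C2, C1 and C6 make up the allene, with the para-fluorophenyl group on C2.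

The geometries come from B3LYP-D3(BJ)/def2-SVP; the barriers, electronic energies in the gas phase, count from the reactant at its lowest located minimum. This step's barrier reads 24.8 kcal/mol at B3LYP/def2-SVP and 23.6 kcal/mol at B3LYP-D3(BJ)/def2-SVP, a move by -1.2 kcal/mol. Over 112 steps of the class, computed alike, that change has a median of -2.3 kcal/mol; its middle eight tenths run from -3.9 kcal/mol to -1.1 kcal/mol: this step lies inside that span. For a next step of this class computed alike: add the class's median to the barrier at B3LYP/def2-SVP and allow for 1.6 kcal/mol: so near the sum came to the barrier at B3LYP-D3(BJ)/def2-SVP in eight of ten or more of these steps. For this step the sum is 22.5 kcal/mol and the barrier at B3LYP-D3(BJ)/def2-SVP 23.6 kcal/mol: 1.1 kcal/mol apart, within the allowance.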